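In `C[C:2]#[N+:8][S-:6].CO[C@H](C)[CH:3]=[O:7]>>CO[C@H](C)[C@@H:3]1[C:2](C)=[N:8][S:6][O:7]1`, the bonds that have to be made are C2-C3 and S6-O7, and no bond of either partner is drawn as parting outright.

The step drawn here, read from left to right, is a 1,3-dipolar cycloaddition of a nitrile sulfide to a carbonyl group. This way round is one of two ways in which these two partners could add; calculation alone does not settle which way such partners take in an experiment.

The nitrile sulfide `C[C:2]#[N+:8][S-:6]` has a methyl group on C2, a triple bond between C2 and N8, and S6 bound to N8. As drawn, N8 carries a formal positive charge and S6 a formal negative one. The aldehyde `CO[C@H](C)[CH:3]=[O:7]` has C3 double-bonded to O7 and carrying one hydrogen; the remaining substituent on C3 is a stereocentre that bears a methoxy group, a methyl group and a hydrogen. The carbon end of the nitrile sulfide, C2, bonds to the carbonyl carbon C3, and its sulfur end, S6, bonds to the carbonyl oxygen O7. C2-N8 drops to a double bond, and C3-O7 drops to a single bond. The product `CO[C@H](C)[C@H:3]1[O:7][S:6][N:8]=[C:2]1C` is a five-membered ring of C2, C3, O7, S6 and N8, with no formal charge on any atom. C3 is now a second stereocentre, bearing a hydrogen, O7, C2 and the side chain.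

Barriers are heights above the separated molecules; every structure stays as optimised in the gas phase; a solvent model changes the energy alone; the barriers told here are electronic energies, all at B3LYP-D3(BJ)/def2-SVP. The barrier of this step is 11.0 kcal/mol in the gas phase, 13.7 kcal/mol in a conductor-like polarizable continuum model of toluene; the shift with the change of medium is +2.7 kcal/mol. Looking at all 52 counted steps of this class, eight of ten shifts lie from +1.2 kcal/mol to +2.7 kcal/mol, around a median of +1.9 kcal/mol; this step, itself not counted, lies at the upper edge of that span; the remark given above for this step is of the kind for which most steps were kept out of such counts. As for a further step of this class, add 1.9 kcal/mol to the value in the gas phase, and the result estimates that step's barrier in the conductor-like model of toluene, plus or minus 0.8 kcal/mol, the farthest that the span runs from its median; the margin speaks of the shift alone and leaves open whether the continuum model is right. Worked through for this step, 11.0 kcal/mol plus 1.9 kcal/mol equals 12.9 kcal/mol; computed in the conductor-like model of toluene, the barrier is 13.7 kcal/mol; the two lie 0.8 kcal/mol apart, inside the margin; had nothing been added, 2.7 kcal/mol would lie between the two.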